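Look at what sits on the reacting atoms in `Fc1ccccc1[NH2+:5][BH3-:6].C[C:9](C(F)(F)F)=[O:3]>>Fc1ccccc1[NH:5][BH2:6].C[C@H:9](C(F)(F)F)[OH:3]`: N5 carries a benzene ring with fluorine on the neighbouring ring carbon, and C9 carries a methyl group and a trifluoromethyl group. The step drawn here, read from left to right, is a transfer of two hydrogens from an amine borane to a carbonyl group.

One partner is `[BH3-:6][NH2+:5]c1ccccc1F`. Its N5 holds four bonds, one to the ring, one to B6, one to H5 and one to a second hydrogen, and it is drawn with a formal plus charge. B6 holds N5 and three hydrogens, H6 among them, and it is drawn with a formal minus charge. The other partner is `C[C:9](=[O:3])C(F)(F)F`, a ketone. C9 is joined to O3 by a double bond, and its two remaining bonds go to the methyl carbon and to the carbon of the trifluoromethyl group. The fluorine atoms on that group and on the ring take part in none of the bonds that change.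

Two bonds break, H5-N5 and B6-H6, and two form, H5-O3 and H6-C9. H5 ends on oxygen and H6 ends on carbon. C9-O3 drops to a single bond. B6 and N5 stay joined by a bond drawn single on both sides of the arrow.

In `[BH2:6][NH:5]c1ccccc1F` the formal charges are gone, N5 bears one hydrogen and B6 bears two. In `C[C@@H:9]([OH:3])C(F)(F)F` O3 bears the former H5 as a hydroxyl group and C9 bears the former H6, which gives C9 four different groups and a configuration as drawn.

Gas phase, electronic energies, barriers from the complex of the two partners; the geometries come from B3LYP-D3(BJ)/def2-SVP. Counted from the separated molecules this step's barrier at B3LYP-D3(BJ)/def2-SVP is negative, -7.9 kcal/mol: the two first bind to a complex 13.9 kcal/mol below them, and the saddle point still lies below where they started; so the barriers here count from that complex. Keep basis-set superposition in mind: with a double-zeta basis, partners that sit close use each other's basis functions, so the complex and the saddle point both come out a few kcal/mol too low relative to the separated molecules. The barrier of this step: 6.0 kcal/mol at B3LYP-D3(BJ)/def2-SVP; 10.4 kcal/mol at ωB97M-V/def2-TZVP; the move, +4.4 kcal/mol. That move has a median of +3.4 kcal/mol in its class (155 steps computed alike) and runs from +2.4 kcal/mol to +4.3 kcal/mol in eight of ten: this step lies over the upper end of that span. In eight of ten or more of these steps the class's median, added to the barrier at B3LYP-D3(BJ)/def2-SVP, gave the barrier at ωB97M-V/def2-TZVP to within 1.0 kcal/mol: on a next step of the class computed alike allow for that much. On this step itself 6.0 kcal/mol with the median added gives 9.4 kcal/mol, 1.0 kcal/mol from the 10.4 kcal/mol at ωB97M-V/def2-TZVP: within that allowance; that allowance is the span's longer side: a step can lie beyond the nearer end of the span and within the allowance; without the median added the miss is 4.4 kcal/mol; this step is itself among the 155 steps counted.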